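Look at the bonds in `Clc1ccc[n:4]c1.CC(C)[C:7](=[O:6])[O:9][OH:1]>>Clc1ccc[n+:4]([O-:1])c1.CC(C)[C:7]([OH:6])=[O:9]`: you have to make N4-O1 and H1-O6, and you have to break O1-H1 and O1-O9. As drawn, from left to right, this step is an oxidation of a pyridine at nitrogen to its N-oxide by a peracid.

Where does each atom start? In the peracid `CC(C)[C:7](=[O:6])[O:9][OH:1]`, O1 sits between O9 and H1, and O9 is bonded to C7, which also carries O6 as its double-bonded oxygen. N4 is the ring nitrogen of `Clc1cccnc1`, a six-membered ring with a chlorine on it. Does the chlorine take part? Nothing in the drawing changes at that bond.

So what becomes of O1? It ends up on N4, which carries a formal plus charge in the product, while O1 carries a formal minus charge. And H1? It ends up on O6, in the acid `CC(C)[C:7](=[O:9])[OH:6]`. C7-O6 drops to a single bond. O9-C7 rises to a double bond.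

Now you have two open questions. How high is the barrier on the way from one side to the other? And how much does that number depend on the level you use? The saddle point and the minima on both sides were optimised at B3LYP-D3(BJ)/def2-SVP, and every other level you meet here is a single-point energy on those structures. The level is B3LYP-D3(BJ)/def2-SVP in the gas phase, the energies are given in electronic energy and a barrier is counted from the separated molecules, unless something else is named.

Your starting value is a 14.1 kcal/mol barrier above the separated molecules, in electronic energy at B3LYP-D3(BJ)/def2-SVP in the gas phase. Keep the structures and you meet a 17.4 kcal/mol barrier above the separated molecules, in electronic energy at B3LYP/6-31G(d)//B3LYP-D3(BJ)/def2-SVP in the gas phase. Next on your list stands a 14.5 kcal/mol barrier above the separated molecules, in electronic energy at B3LYP-D3(BJ)/6-31G(d)//B3LYP-D3(BJ)/def2-SVP in the gas phase. You close the barriers with a 26.5 kcal/mol barrier above the separated molecules, in electronic energy at M06-2X/6-311+G(d,p)//B3LYP-D3(BJ)/def2-SVP in the gas phase.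

What about the two ends of the reaction? The calculation starts you off with a reaction energy of -24.4 kcal/mol between the separate, relaxed molecules of the two sides, in electronic energy at B3LYP-D3(BJ)/def2-SVP in the gas phase. The single points on those minima bring a reaction energy of -20.4 kcal/mol between the separate, relaxed molecules of the two sides, in electronic energy at B3LYP/6-31G(d)//B3LYP-D3(BJ)/def2-SVP in the gas phase, and then a reaction energy of -20.7 kcal/mol between the separate, relaxed molecules of the two sides, in electronic energy at B3LYP-D3(BJ)/6-31G(d)//B3LYP-D3(BJ)/def2-SVP in the gas phase. The last entry for you to note is a reaction energy of -22.9 kcal/mol between the separate, relaxed molecules of the two sides, in electronic energy at M06-2X/6-311+G(d,p)//B3LYP-D3(BJ)/def2-SVP in the gas phase.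

Now go back to the barriers and set each one against the value from the optimisation level, in the order you just used. In electronic energy in the gas phase, the change from B3LYP-D3(BJ)/def2-SVP to B3LYP/6-31G(d)//B3LYP-D3(BJ)/def2-SVP raises the barrier, counted from the separated molecules, by 3.3 kcal/mol. Next on your list, in electronic energy in the gas phase, the change from B3LYP-D3(BJ)/def2-SVP to B3LYP-D3(BJ)/6-31G(d)//B3LYP-D3(BJ)/def2-SVP moves the barrier, counted from the separated molecules, by 0.4 kcal/mol: the two values count as about the same. And for the last entry, in electronic energy in the gas phase, the change from B3LYP-D3(BJ)/def2-SVP to M06-2X/6-311+G(d,p)//B3LYP-D3(BJ)/def2-SVP raises the barrier, counted from the separated molecules, by 12.4 kcal/mol.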